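`Cl[C:4]1=[CH:3][CH:8]=[CH:6]C1.CCC[CH:1]=[O:2]`

Question: how does the group on C4 of a substituted cyclopentadiene alter the barrier of its cycloaddition with butanal, and which other quantities change from member to member?

The varied group sits directly on a reacting atom. In `Cl[C:4]1=[CH:3][CH:8]=[CH:6]C1` chlorine stands on C4, one end of the diene, and the other end, C6, bears a hydrogen. A ring methylene carbon links these two ends. In the aldehyde `CCC[CH:1]=[O:2]`, C1 bears the propyl group and a hydrogen, and it is double-bonded to O2. For the chloro member the whole reaction is drawn as `Cl[C:4]1=[CH:3][CH:8]=[CH:6]C1.CCC[CH:1]=[O:2]>>CCC[C@@H:1]1[C@@H:6]2C[C@@:4](Cl)([CH:3]=[CH:8]2)[O:2]1`.

Two bonds form in every member: C6-C1 forms and C4-O2 forms, and the reacting atoms make a ring of six atoms. C8-C3 rises to a double bond. C6-C8 drops to a single bond, C3-C4 drops to a single bond, and C1-O2 drops to a single bond.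

The other members change the group on C4: `CC[C:4]1=[CH:3][CH:8]=[CH:6]C1` carries ethyl, `C[C:4]1=[CH:3][CH:8]=[CH:6]C1` carries methyl and `CO[C:4]1=[CH:3][CH:8]=[CH:6]C1` carries methoxy. The ethyl and methyl groups join C4 through carbon, the methoxy group joins it through oxygen, and the chloro group is a single chlorine atom. In the methoxy product `CCC[C@H:1]1[O:2][C@:4]2(OC)[CH:3]=[CH:8][C@H:6]1C2`, C4 is bonded to two oxygen atoms.

The forecaster reasoned that C4 would develop positive character as O2 approached. It argued that a group stabilising that character or feeding electron density into the diene would bring the barrier down. The forecaster expected that the methoxy group would be the best at both and would give the lowest barrier. The forecaster judged that methyl and ethyl would offer mild stabilisation. It reasoned that ethyl would get in the way of the approaching oxygen slightly more, with methyl expected a little below ethyl. The forecaster argued that the chloro group would withdraw more electron density than its lone pair would give back. It expected that chloro would have the highest barrier.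

The setting, unless another is named: electronic energy, ωB97M-V/def2-TZVP//B3LYP-D3(BJ)/def2-SVP, the gas phase, with a barrier measured from the separated molecules. The members are compared by their exo transition states, and the endo ones are left out.

The blind forecast that the barriers would rise in the order the methoxy member, the methyl member, the ethyl member and the chloro member holds as far as the calculation tells them apart: in rising order of the barrier in electronic energy above the separated molecules at ωB97M-V/def2-TZVP//B3LYP-D3(BJ)/def2-SVP in the gas phase: the methoxy member, 16.7 kcal/mol; the methyl member, 19.4 kcal/mol, and the ethyl member, 19.7 kcal/mol, about the same; the chloro member, 22.3 kcal/mol.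

The series has a range of 5.6 kcal/mol between the lowest and the highest value of the barrier in electronic energy above the separated molecules at ωB97M-V/def2-TZVP//B3LYP-D3(BJ)/def2-SVP in the gas phase in the series. Beside it stands a range of 5.6 kcal/mol between the lowest and the highest value of the barrier in electronic energy above the separated molecules at B3LYP-D3(BJ)/def2-SVP in the gas phase in the series.

Which other quantities change from member to member? The reaction energy is the first to ask about. Closing the bicyclic product gives a reaction energy for the chloro member of -12.2 kcal/mol in electronic energy between the separate, relaxed molecules of the two sides at ωB97M-V/def2-TZVP//B3LYP-D3(BJ)/def2-SVP in the gas phase. Next comes a reaction energy for the ethyl member of -13.2 kcal/mol in electronic energy between the separate, relaxed molecules of the two sides at ωB97M-V/def2-TZVP//B3LYP-D3(BJ)/def2-SVP in the gas phase. A third value is a reaction energy for the methyl member of -13.0 kcal/mol in electronic energy between the separate, relaxed molecules of the two sides at ωB97M-V/def2-TZVP//B3LYP-D3(BJ)/def2-SVP in the gas phase. The fourth is a reaction energy for the methoxy member of -13.3 kcal/mol in electronic energy between the separate, relaxed molecules of the two sides at ωB97M-V/def2-TZVP//B3LYP-D3(BJ)/def2-SVP in the gas phase.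

The transition states themselves come next. By bond order is meant the Wiberg bond order in the IAO basis, at B3LYP-D3(BJ)/def2-SVP. Along the path, the transition state is central in all four members.

What does the bond at the carbon bearing the group look like there? By distance, in rising order of the length of C4-O2 at the transition state: the chloro member, 2.12 Å, and the ethyl member, 2.12 Å, and the methyl member, 2.13 Å, about the same; the methoxy member, 2.20 Å. By bond order, in rising order of the share of its change in bond order that C4-O2 has made at the transition state: the methoxy member, 25%; the chloro member, 31%, and the methyl member, 32%, and the ethyl member, 33%, about the same.

The other new bond has its own values. On that side, C6-C1 stands at 56% of its change in bond order at the transition state of the methoxy member, and C6-C1 stands at 56% of its change in bond order at the transition state of the chloro member. Likewise, C6-C1 stands at 54% of its change in bond order at the transition state of the methyl member, and C6-C1 stands at 54% of its change in bond order at the transition state of the ethyl member.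

Setting the two bonds side by side in one member, at the transition state of the methoxy member, C4-O2 is less advanced than C6-C1.

How evenly do the two bonds change across the series? Here the answer is a single measure: in rising order of the synchronicity at the transition state: the methoxy member, 0.62; the chloro member, 0.72, and the methyl member, 0.74, and the ethyl member, 0.75, about the same.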